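Student: In `COc1cc(c2ncccc2[c:6]1[O-:8])N[C@@H](CCCN)C.c1cc([CH2:3][Br:5])ccc1F>>[O:8]([c:6]1c2c(c(cc1OC)N[C@H](C)CCCN)nccc2)[CH2:3]c1ccc(cc1)F.[Br-:5]`, what changes at the reacting atoms, and what is the barrier?

Tutor: Let us read the drawing carefully before we bring in any number. In the substrate, O8 sits on the ring carbon C6 and carries the formal negative charge. On one side, C6 is bonded to the ring carbon that bears the methoxy group. On the other side, it is bonded to a ring-fusion carbon, and the fused ring holds a ring nitrogen. In the fluorobenzyl bromide, C3 is a methylene carbon with two hydrogens, bonded to Br5 and to a benzene ring with fluorine in the para position. Now compare the two sides of the arrow: one bond forms, O8-C3, and one breaks, C3-Br5. On the right, Br5 stands alone as bromide. The change drawn is a displacement of halide from an alkyl halide by an aryloxide.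

The drawing leaves several questions open. How long are the forming and breaking bonds at the saddle point? How do O8, C3 and Br5 line up there? How much bonding does each pair of atoms have? Which partner gives electrons? And how large is the barrier?

Take the lengths. The calculation finds lengths of 2.11 Å for O8-C3 and 2.43 Å for C3-Br5 at the saddle. For comparison, the two outer pictures have C3-Br5 of length 1.99 Å at the reactant end of the path and O8-C3 at 1.44 Å at the product end. As for the line-up of the three atoms, the computed structure has an angle O8-C3-Br5 of 167° at the transition state.

For the next numbers, GFN2-xTB supplied charges and Wiberg bond orders. How much bonding is there in each pair? The computed structure carries an O8-C3 bond order of 0.26 at the saddle and a C3-Br5 bond order of 0.48. The same picture gives a C6-O8 bond order of 1.32.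

Which partner gives electrons? The substrate has given up charge at the saddle point, and the fluorobenzyl bromide has taken up charge at the saddle point.

That leaves the height of the step. OrbMol v2 (a neural network potential) gave the geometries and energies. For the energy, the zero is the complex of the two partners, with gas-phase electronic energy, unless noted. The computed step has a 9.6 kcal/mol barrier. A single starting conformer lies behind the barrier. The potential was trained to match ωB97M-V in def2-TZVPD.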